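`[CH:3]#[N+:7][CH2-:8].CC[C:4](C(F)F)=[O:9]>>CC[C@:4]1(C(F)F)[CH:3]=[N:7][CH2:8][O:9]1`

`CC[C:3]#[N+:7][CH2-:8].CC[C:4](C(F)F)=[O:9]>>CC[C:3]1=[N:7][CH2:8][O:9][C@:4]1(CC)C(F)F`

One class holds both reactions shown: taken from left to right as drawn, either one is a 1,3-dipolar cycloaddition of a nitrile ylide to a carbonyl group.

One swap separates the two drawings: C3 carries a hydrogen in the hydrogen member and an ethyl group in the ethyl member. Left-hand side, both members: two separate molecules. One is the nitrile ylide, a chain of C3, N7 and C8, with a triple bond between the carbon and the nitrogen, a positive formal charge on N7 and a negative one on the methylene carbon C8. The other is the ketone, identical in both members, with its carbonyl carbon C4 doubly bonded to oxygen O9 and bearing an ethyl group and a difluoromethyl group. Right-hand side: one molecule. It holds a five-membered ring. Bond changes, the same in both members: C3-C4 forms, C8-O9 forms, and C4-O9 drops to a single bond. The carbon-nitrogen triple bond of the ylide is gone too; a carbon-nitrogen double bond stands in the ring, and the formal charges have disappeared. Now the swapped group. On the left it sits on C3, directly on an atom whose bonds change; on the right it is still on C3, now a ring carbon bonded to C4 and doubly bonded to N7.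

Only the level changes; the reaction energies stay electronic and in the gas phase; reaction energies are ranked with their signs, the more negative being the lower, and not ranked at 1.0 kcal/mol or less apart; right-hand side less left-hand side, taken between the separate, relaxed molecules of the two sides: that is either member's reaction energy; structures are not part of the comparison: reactants and products are those optimised at B3LYP-D3(BJ)/def2-SVP for both levels.

At B3LYP/def2-SVP the hydrogen member shows a reaction energy of -49.9 kcal/mol, the ethyl member one of -51.1 kcal/mol; the difference comes to 1.2 kcal/mol, and the lower value belongs to the ethyl member.

For the reaction energy at B3LYP-D3(BJ)/def2-SVP the calculation returns -56.2 kcal/mol for the hydrogen member and -59.4 kcal/mol for the ethyl member; the difference comes to 3.2 kcal/mol, and the lower value belongs to the ethyl member.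

The difference, the ethyl member's reaction energy less the hydrogen member's, is what a formal exchange would cost or give: the ethyl member's reaction forwards together with the hydrogen member's backwards.

Between B3LYP/def2-SVP and B3LYP-D3(BJ)/def2-SVP the shifts in reaction energy are -6.3 kcal/mol for the hydrogen member, -8.3 kcal/mol for the ethyl member; that takes the difference from -1.2 kcal/mol to -3.2 kcal/mol: a change of 2.0 kcal/mol.

For 38 counted pairs from 39 reactions of the class, a reaction energy shifts by 6.3 kcal/mol in the median, a difference by 1.6 kcal/mol (sizes only); eight in ten differences change by 2.3 kcal/mol at most; a lower member can be named at B3LYP/def2-SVP in 19 pairs: at B3LYP-D3(BJ)/def2-SVP the same member is lower in 12, the other in 2, and the call is too close in 5; the pairs counted for the class include this pair.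

For one more pair from the class, carry the difference at B3LYP/def2-SVP over unchanged; eight times out of ten the difference at B3LYP-D3(BJ)/def2-SVP lies within 2.3 kcal/mol of that; the ranking is kept in 12 of 19 ranked pairs; one reaction energy alone shifts by 6.3 kcal/mol in the median, at least double the 1.6 kcal/mol of a difference; whether either level is right in itself, these counts do not say.

Held against that rule, this pair's difference changes by 2.0 kcal/mol, within the rule's 2.3 kcal/mol; at B3LYP/def2-SVP as at B3LYP-D3(BJ)/def2-SVP, the lower reaction energy belongs to the ethyl member.

How often such an estimate holds was counted on some computed cases of the class; for further cases it may hold less often.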